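Two new bonds have to form between `CC(=O)[CH:1]=[N+:8]=[N-:9]` and `C/[CH:6]=[CH:2]/C1CCC1`: one from C1, the carbon that carries the carbonyl group, and one from the terminal nitrogen N9. Both end on the two carbons of the double bond, C6 with its methyl group and C2 with its cyclobutyl ring. C1-N8 drops to a single bond, C6-C2 drops to a single bond, and no bond is drawn as breaking outright. The ring that closes holds C1, N8, N9, C2 and C6, five atoms in all. The fork lies in which carbon goes to which end. One pairing forms C1-C6 and N9-C2, as in `CC(=O)[CH:1]=[N+:8]=[N-:9].C/[CH:6]=[CH:2]/C1CCC1>>CC(=O)[C@@H:1]1[N:8]=[N:9][C@H:2](C2CCC2)[C@H:6]1C`; the other forms C1-C2 and N9-C6, as in `CC(=O)[CH:1]=[N+:8]=[N-:9].C/[CH:6]=[CH:2]/C1CCC1>>CC(=O)[C@H:1]1[N:8]=[N:9][C@@H:6](C)[C@@H:2]1C1CCC1`. Each pairing has two members, and these differ in the configuration at C1. Path 2 leads to `CC(=O)[C@@H:1]1[N:8]=[N:9][C@H:2](C2CCC2)[C@H:6]1C`, and path 4 leads to `CC(=O)[C@H:1]1[N:8]=[N:9][C@@H:6](C)[C@@H:2]1C1CCC1`. Path 1 forms the bonds of path 2 and leads to `CC(=O)[C@H:1]1[N:8]=[N:9][C@H:2](C2CCC2)[C@H:6]1C`, with the opposite configuration at C1; path 3 forms the bonds of path 4 and leads to `CC(=O)[C@@H:1]1[N:8]=[N:9][C@@H:6](C)[C@@H:2]1C1CCC1`, again with the opposite configuration at C1. Several questions stand open. How far have the new bonds come at each transition state? How high is each barrier? Which barriers lie apart, and which count as alike? In all four transition states the carbonyl group on C1 is s-trans to the reacting C1-N8 double bond, and in each the reacting atoms form a ring of five atoms. Bond orders are Wiberg bond orders in the IAO basis, at B3LYP-D3(BJ)/def2-SVP. Path 2 shows 2.22 Å for C1-C6 and 2.20 Å for N9-C2 at the transition state of path 2, with a synchronicity of 0.99 at the transition state of path 2. Here the two forming bonds have made 35% of their change in bond order on average at the transition state of path 2. Path 4, with the other pairing, shows 2.24 Å for C1-C2 and 2.18 Å for N9-C6 at the transition state of path 4, with a synchronicity of 0.99 at the transition state of path 4. Here the two forming bonds have made 35% of their change in bond order on average at the transition state of path 4. Path 1 shows 2.25 Å for C1-C6 and 2.17 Å for N9-C2 at the transition state of path 1, with a synchronicity of 1.00 at the transition state of path 1. Here the two forming bonds have made 36% of their change in bond order on average at the transition state of path 1. Path 3 shows 2.27 Å for C1-C2 and 2.15 Å for N9-C6 at the transition state of path 3, with a synchronicity of 0.99 at the transition state of path 3. Here the two forming bonds have made 37% of their change in bond order on average at the transition state of path 3. Now the heights of the four barriers. The setting, unless another is named: electronic energy, ωB97M-V/def2-TZVP//B3LYP-D3(BJ)/def2-SVP, the gas phase, with a barrier measured from the separated molecules. Path 2 has a barrier on path 2 of 19.9 kcal/mol in electronic energy above the separated molecules at ωB97M-V/def2-TZVP//B3LYP-D3(BJ)/def2-SVP in the gas phase. Path 4 has a barrier on path 4 of 19.2 kcal/mol in electronic energy above the separated molecules at ωB97M-V/def2-TZVP//B3LYP-D3(BJ)/def2-SVP in the gas phase. Path 1 comes to a barrier on path 1 of 20.5 kcal/mol in electronic energy above the separated molecules at ωB97M-V/def2-TZVP//B3LYP-D3(BJ)/def2-SVP in the gas phase. Path 3 shows a barrier on path 3 of 21.1 kcal/mol in electronic energy above the separated molecules at ωB97M-V/def2-TZVP//B3LYP-D3(BJ)/def2-SVP in the gas phase. Set side by side in the calculation, the barrier in electronic energy above the separated molecules at ωB97M-V/def2-TZVP//B3LYP-D3(BJ)/def2-SVP in the gas phase of path 4 and that of path 2 lie 0.7 kcal/mol apart, which counts as about the same. For this pair, path 4 and path 2 lie too close to name a winner. The remaining two paths come next. Going from path 1 to path 4 lowers the barrier in electronic energy above the separated molecules at ωB97M-V/def2-TZVP//B3LYP-D3(BJ)/def2-SVP in the gas phase by 1.3 kcal/mol, from 20.5 kcal/mol to 19.2 kcal/mol. Likewise, going from path 3 to path 4 lowers the barrier in electronic energy above the separated molecules at ωB97M-V/def2-TZVP//B3LYP-D3(BJ)/def2-SVP in the gas phase by 1.9 kcal/mol, from 21.1 kcal/mol to 19.2 kcal/mol. What do the transition states themselves show? Which of the two new bonds has come further in each? C1-C6 and N9-C2 are about equally far along at the transition state of path 2, and N9-C6 and C1-C2 are about equally far along at the transition state of path 4. For the other two members, at the transition state of path 1, C1-C6 and N9-C2 are about equally far along, and N9-C6 and C1-C2 are about equally far along at the transition state of path 3. As for the position along the path, the transition state is early in all four paths. The last comparison concerns the product side, where the four rings stand as drawn above. There, in rising order of the reaction energy in electronic energy between the separate, relaxed molecules of the two sides at ωB97M-V/def2-TZVP//B3LYP-D3(BJ)/def2-SVP in the gas phase: path 4, -34.2 kcal/mol, and path 2, -33.6 kcal/mol, about the same; path 3, -31.8 kcal/mol, and path 1, -31.0 kcal/mol, about the same. Does the reaction energy go along with the barrier here? Among the four paths, in every pair that differs in both, the lower barrier in electronic energy above the separated molecules at ωB97M-V/def2-TZVP//B3LYP-D3(BJ)/def2-SVP in the gas phase goes with the lower reaction energy between the separate, relaxed molecules of the two sides.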